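Which bonds have to be made and broken in the step `c1cc([C:3]#[C:5][CH2:8][B:1]2OCCO2)ccn1.[CH2:9]=[O:2]>>c1cc([C:3](=[C:5]=[CH2:8])[CH2:9][O:2][B:1]2OCCO2)ccn1`, and what stands at the reacting atoms on each side? As drawn, from left to right, this step is a propargylboration of an aldehyde, in which the far end of the triple bond takes the carbonyl carbon over a ring of six. C3-C9 and B1-O2 have to be made, and C8-B1 has to be broken.

One reactant is an internal alkyne, with the triple bond between C3 and C5. C3 carries a pyridine ring, attached through the ring carbon opposite the nitrogen. C5 carries the methylene carbon C8 and has no hydrogen on either side of the step. C8 holds two hydrogens and is bonded to boron B1. This reactant holds a further ring, five-membered, built from a boron, two oxygens and two carbons; the two carbons are linked to each other and each to one oxygen. B1 is the boron of that ring, and the two ring oxygens are its other neighbours. The other reactant is formaldehyde, with carbon C9 doubly bonded to oxygen O2 and two hydrogens on C9.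

The product is one molecule, an allene with the chain C3, C5, C8. C3-C5, a triple bond on the left, is a double bond on the right, and C5-C8 rises to a double bond. C8 ends as a terminal methylene group. O2-C9 drops to a single bond. C3 bears the pyridine ring and C9, and C9 is a methylene carbon bonded to O2. B1 passes from C8 to O2 and has three oxygens as neighbours.

A reaction energy is the difference between the separate, relaxed molecules of the two sides; the two levels differ in how the energy is computed, not in the structures: the geometries are those of B3LYP-D3(BJ)/def2-SVP; the comparison is of electronic energies in the gas phase. At B3LYP/def2-SVP this step's reaction energy is -42.5 kcal/mol; at B3LYP-D3(BJ)/def2-SVP it is -48.8 kcal/mol, a shift of -6.3 kcal/mol. For this class (48 counted steps), the shift has its median at -5.8 kcal/mol; -7.3 kcal/mol to -4.4 kcal/mol holds eight of ten; this step, one of those counted, lies inside that span. With a further step of this class in hand, its reaction energy at B3LYP/def2-SVP less 5.8 kcal/mol stands for the one at B3LYP-D3(BJ)/def2-SVP, give or take 1.5 kcal/mol, that span's farthest reach from its median; it is the shift's spread that the margin measures: how near either level comes to the true value is another matter. On this step: -42.5 kcal/mol less 5.8 kcal/mol gives -48.3 kcal/mol, against -48.8 kcal/mol at B3LYP-D3(BJ)/def2-SVP; the difference, 0.5 kcal/mol, is inside the margin; if the 5.8 kcal/mol is left out, the gap comes to 6.3 kcal/mol.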